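Look at the groups on the reacting atoms in `C=C[CH2:8][C:9](=[C:2]=N)[NH2:4]>>[H]/N=[C:2](/[C-:9]=[NH2+:4])[CH2:8]C=C`: C9 carries an amino group, N4, and an allyl group, joined through its methylene carbon C8, and its neighbour C2 carries a nitrogen with one hydrogen. What is called its class here: steps of two public data sets, computed anew, whose bonds form, break and change in order between the same elements and in the same pattern as this one's. What are you looking at in the reactant? A ketenimine: C9, C2 and the nitrogen on C2 stand in a row, joined by two double bonds, so C2 has those two neighbours and C9 has three, with a hydrogen on neither carbon. Beyond C8 the allyl group ends in a carbon-carbon double bond, and that bond stands untouched on both sides of the arrow. Which bonds change? C8-C2 forms and C8-C9 breaks, so the allyl group passes from C9 to the adjacent carbon C2. In the same step C9-C2 drops to a single bond and C9-N4 rises to a double bond. Does any hydrogen change its atom? No: C8 keeps its two, N4 its two, and the nitrogen on C2 its one, so reactant and product are isomers. Where does a ring come in? At the saddle point C8, C9 and C2 form a ring of three atoms, and C9-N4 lies outside it. What is new in the product? C2 is now an imine carbon bearing the allyl group through C8. C9 has two neighbours, C2 and N4, and is drawn with a formal negative charge, and N4 bears a formal positive charge. Counted from the minimum at the reactant end of the path: electronic energies, gas phase, geometries from B3LYP-D3(BJ)/def2-SVP throughout. Between M06-2X/def2-TZVP and ωB97M-V/def2-TZVP this step's barrier moves by +0.6 kcal/mol: from 51.9 kcal/mol to 52.5 kcal/mol. Eight of ten of the 116 steps of its class computed alike show a move between -1.1 kcal/mol and +0.6 kcal/mol, with a median of -0.3 kcal/mol: this step lies at the upper edge of that span. The class's median move, -0.3 kcal/mol, is small: what counts on a next step of this class computed alike is the allowance: the barrier at M06-2X/def2-TZVP with the median added came within 0.9 kcal/mol of the barrier at ωB97M-V/def2-TZVP in eight of ten or more of these steps. For this step too the sum came within the allowance: 51.6 kcal/mol, 0.9 kcal/mol from its barrier at ωB97M-V/def2-TZVP; taken as it is, the barrier at M06-2X/def2-TZVP misses that at ωB97M-V/def2-TZVP by 0.6 kcal/mol; this step is itself among the 116 steps counted.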